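`[CH:1]#[N+:3][CH2-:9].CCOC(=O)[CH:4]=[C:5](C)C>>CCOC(=O)[C@H:4]1[CH:1]=[N:3][CH2:9][C:5]1(C)C`

`C[C:1]#[N+:3][CH2-:9].CCOC(=O)[CH:4]=[C:5](C)C>>CCOC(=O)[C@@H:4]1[C:1](C)=[N:3][CH2:9][C:5]1(C)C`

One class holds both reactions shown: taken from left to right as drawn, either one is a 1,3-dipolar cycloaddition of a nitrile ylide to an alkene.

Both reactions share one alkene: an ethyl ester with the ester group on C4, two methyl groups on C5, and the double bond C4-C5 between these two carbons. Beside it, on the left-hand side, stands a chain of three atoms, C1, N3 and C9, with a triple bond from C1 to nitrogen, a formal positive charge on N3 and a formal negative charge on the methylene end C9. The right-hand side of each reaction is a single uncharged molecule with a five-membered ring, whose ring atoms are C4, C1, N3, C9 and C5. Two bonds are new there: C1-C4 forms and C9-C5 forms, and these close the ring. Of the links between atoms on the left-hand side, none is gone. C4-C5 drops to a single bond. The triple bond at C1 appears in the ring as a carbon-nitrogen double bond. The one group that is changed is the substituent on C1: a hydrogen atom in the hydrogen member, a methyl group in the methyl member. On each side it sits directly on an atom whose bonds change: on the left-hand side on the end of the chain, on the right-hand side on the ring carbon between C4 and N3.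

Only the medium changes; the reaction energies stay electronic and at B3LYP-D3(BJ)/def2-SVP; either member's reaction energy is a difference between the separate, relaxed molecules of the two sides: right-hand side less left-hand side; the structures of reactants and products were optimised once, in the gas phase, and both media use them; a difference of 1.0 kcal/mol or less is too close to call; above that, the lower reaction energy is the more negative or less positive one.

The hydrogen member's reaction energy in the gas phase amounts to -64.8 kcal/mol, the methyl member's to -66.6 kcal/mol; the two differ by 1.8 kcal/mol, with the methyl member the lower.

In a conductor-like polarizable continuum model of toluene, -64.6 kcal/mol is computed as the reaction energy of the hydrogen member, -66.7 kcal/mol as that of the methyl member: the methyl member is lower in reaction energy by 2.1 kcal/mol.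

Subtracting the hydrogen member's reaction energy from the methyl member's gives the energy of a formal exchange: the methyl member's reaction forwards, the hydrogen member's backwards.

As the medium changes, the hydrogen member's reaction energy shifts by +0.2 kcal/mol, the methyl member's by -0.1 kcal/mol; that takes the difference from -1.8 kcal/mol to -2.1 kcal/mol: a change of 0.3 kcal/mol.

In this class, where 149 pairs of 176 reactions are counted, this change of medium shifts a reaction energy by 0.3 kcal/mol and the difference within a pair by 0.2 kcal/mol, median sizes; in eight pairs out of ten the difference changes by at most 0.3 kcal/mol; ranking is possible in the gas phase for 115 pairs: in the conductor-like model of toluene the ranking comes out the same in 113, opposite in none, too close to call in 2; that count includes this pair.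

For a pair of the class that was not counted, take the difference as it stands in the gas phase and use that value in the conductor-like model of toluene: eight pairs out of ten stay within 0.3 kcal/mol; the ranking is kept in 113 of 115 ranked pairs; single reaction energies are shifted more, but less than twice as much: 0.3 kcal/mol against 0.2 kcal/mol in the median; agreement between the two settings is counted; the accuracy of the continuum model is a separate matter.

The rule, applied to this pair, misses by 0.3 kcal/mol, within the 0.3 kcal/mol allowed; the methyl member stays the lower member, in the gas phase and in the conductor-like model of toluene.

How often such an estimate holds was counted on some computed cases of the class; for further cases it may hold less often.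

On the same geometries the more reliable ωB97M-V/def2-TZVP gives gas-phase reaction energies of -72.5 kcal/mol for the hydrogen member and -74.8 kcal/mol for the methyl member.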